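`C[S@:8](=O)[O:9][CH2:2][C:5](Br)=[CH2:3]`

Five atoms, S8, O9, C2, C5 and C3, form the ring in which the bonds change in `C[S@:8](=O)[O:9][CH2:2][C:5](Br)=[CH2:3]>>C[S@@:8](=O)([CH2:3][C:5](Br)=[CH2:2])=[O:9]`. As drawn, from left to right, this step is a [2,3] rearrangement of an allyl sulfinate to an allyl sulfone. Read from the drawing, C3-S8 forms and C2-O9 breaks. C3-C5 drops to a single bond, C5-C2 rises to a double bond, and O9-S8 gains double-bond character. The allyl unit changes its point of attachment: C2 holds the oxygen in the reactant, and C3 holds the sulfur in the product. S8 has three neighbours in the reactant and four in the product, and it keeps its methyl group and its second oxygen throughout. The bromine stands on C5, the middle carbon of the allyl unit.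

The drawing leaves several matters open. How long are the forming and breaking bonds at the transition state? Which of them has come further there, and where does that point lie between the two ends of the path? What happens to the charge on O9 and S8 on the way? How high is the climb, and where does the step end?

The path opens with C2-O9 measuring 1.42 Å at the reactant end of the path. The optimised saddle point has lengths of 2.50 Å for C3-S8 and 2.01 Å for C2-O9 at the transition state, and the path closes with C3-S8 measuring 1.84 Å at the product end of the path. For how far each bond has come, by bond order is meant the Wiberg bond order in the IAO basis, by charge the IAO charge, at B3LYP-D3(BJ)/def2-SVP. In these terms, C2-O9 has made 59% of its change in bond order at the transition state, and C3-S8 has made 33% of its change in bond order. Along the path C3-S8 lags behind C2-O9. Within the allyl unit, the same structure has a C5-C2 bond order of 1.40 at the transition state beside a C3-C5 bond order of 1.48. As for the place of the saddle point, the two forming and breaking bonds have made 46% of their change in bond order on average, and this is a central transition state. The path runs in one stage.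

The charges on the two heteroatoms answer the next question. The oxygen in the breaking bond carries -0.56 e on O9 at the reactant end of the path, then -0.73 e on O9 at the transition state. Its sulfur neighbour carries 1.23 e on S8 at the reactant end of the path, then 1.45 e on S8 at the transition state.

For the energy of the step, note that unless something else is named, an energy here is an enthalpy at ωB97M-V/def2-TZVP on geometries from B3LYP-D3(BJ)/def2-SVP in the gas phase and a barrier is counted from the minimum at the reactant end of the path. The calculation gives a 35.9 kcal/mol barrier in enthalpy above the minimum at the reactant end of the path at ωB97M-V/def2-TZVP//B3LYP-D3(BJ)/def2-SVP in the gas phase for the climb to the saddle point. The computed step ends with a reaction energy of -10.1 kcal/mol in enthalpy between the minima at the two ends of the path at ωB97M-V/def2-TZVP//B3LYP-D3(BJ)/def2-SVP in the gas phase.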